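Two neighbouring ring carbons carry the substituents in `C[B:7](C)[C@H:5]1[CH:9]=[CH:3][CH:8]=[C:4]1CC#N>>C[B:7](C)[C@@:4]1(CC#N)[CH:5]=[CH:9][CH:3]=[CH:8]1`: C5 bears a dimethylboryl group, with B7 as its boron atom, and one hydrogen, while C4 bears a cyanomethyl group. The step drawn here, read from left to right, is a [1,5]-sigmatropic shift of a boryl group around a cyclopentadiene ring. The reactant is a five-membered carbon ring made up of C5, C9, C3, C8 and C4. C5 is the one saturated ring carbon. The two ring double bonds are C3-C9 and C4-C8, and the single bond C8-C3 joins them. C3, C8 and C9 each bear one hydrogen, and C4 bears none. The cyanomethyl group is attached to the ring through its methylene carbon, with the cyano group at the far end. B7 has three carbon neighbours: its two methyl carbons and C5. No atom carries a formal charge in either structure. One bond forms and one breaks: B7-C4 forms and B7-C5 breaks, and the boron atom keeps its two methyl groups as it passes from C5 to the adjacent ring carbon C4. The ring double bonds change places in the same step. C5-C9 rises to a double bond, and C8-C3 rises to a double bond. C4-C8 drops to a single bond, and C3-C9 drops to a single bond. In the product, the saturated ring carbon is C4, which now bears the boryl group and the cyanomethyl group on one atom, and C5 now bears one hydrogen and is part of a ring double bond. Geometries from B3LYP-D3(BJ)/def2-SVP; on them electronic energies in the gas phase, barriers from the reactant at its lowest located minimum. From B3LYP/def2-SVP to B3LYP-D3(BJ)/def2-SVP this step's barrier goes from 8.3 kcal/mol to 8.3 kcal/mol: by 0.0 kcal/mol. That move has a median of +0.1 kcal/mol in its class (46 steps computed alike) and runs from -0.9 kcal/mol to +0.8 kcal/mol in eight of ten: this step lies inside that span. The class's median move, +0.1 kcal/mol, is small: what counts on a next step of this class computed alike is the allowance: the barrier at B3LYP/def2-SVP with the median added came within 1.0 kcal/mol of the barrier at B3LYP-D3(BJ)/def2-SVP in eight of ten or more of these steps. For this step the sum is 8.4 kcal/mol and the barrier at B3LYP-D3(BJ)/def2-SVP 8.3 kcal/mol: 0.1 kcal/mol apart, within the allowance; with nothing added the two barriers lie 0.0 kcal/mol apart; this step is one of the 46 steps counted.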